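`Fc1ccccc1/[CH:7]=[CH:5]/[CH2:2][O:3][CH:4]=[CH2:1]`

The ring in which the bonds change has six atoms, C1, C4, O3, C2, C5 and C7, and at the saddle point it has the shape of a boat. Five of its links are bonds of the starting molecule, `Fc1ccccc1/[CH:7]=[CH:5]/[CH2:2][O:3][CH:4]=[CH2:1]`; the link between C1 and C7 is absent there. O3 is the one oxygen of this molecule, and it joins two carbon chains. On one side stands C4, which bears one hydrogen and is doubly bonded to the methylene end C1. On the other side stands the methylene carbon C2, attached to C5, and C5 is doubly bonded to C7. C5 and C7 each bear one hydrogen, and their double bond is drawn trans, with C2 and the aryl group on opposite sides. That aryl group sits on C7 and is the one substituent other than hydrogen on the reacting atoms: a benzene ring with a fluorine atom on the ring carbon next to the point of attachment.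

In the reaction, C1-C7 forms and O3-C2 breaks. C4-O3 rises to a double bond and C2-C5 rises to a double bond. C1-C4 drops to a single bond and C5-C7 drops to a single bond.

The product is `Fc1ccccc1[C@H:7]([CH2:1][CH:4]=[O:3])[CH:5]=[CH2:2]`, an aldehyde and an isomer of the starting molecule. O3 is now the carbonyl oxygen on C4, and C4 is attached to C1, which has become a methylene group bonded to C7. C5 and C2 make up a vinyl group with C2 as its methylene end, and C5 is attached to C7. C7 therefore carries four different groups: hydrogen, the fluorinated aryl ring, the vinyl group and the two-carbon chain that ends in the aldehyde. It is drawn as a stereocentre of one configuration. The aryl ring stays on C7, with its fluorine on the same ring carbon.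

54 reactions that we have computed ourselves make up a card of this reaction's class: each, as drawn, a Claisen-type [3,3]-sigmatropic rearrangement of an allyl vinyl or allyl aryl ether, sulfide or amine, each with a path that joins its two ends; all of them are computed here along the path that passes through a boat-shaped saddle point, start from a 6-substituted allyl vinyl ether, and vary in the (E) group on the end carbon of the allyl part. A barrier counts from the minimum at the reactant end of the path; all energies are electronic, at ωB97M-V/def2-TZVP//B3LYP-D3(BJ)/def2-SVP in the gas phase. The card's barriers have a median of 37.1 kcal/mol; eight of ten lie between 35.6 kcal/mol and 38.0 kcal/mol. With each member left out in turn, the median of the others misses its barrier by 0.7 kcal/mol on the mean and comes within two kcal/mol for 93% of them. Left out in its turn, this reaction is given 37.1 kcal/mol. Computed for this reaction itself, the barrier is 36.8 kcal/mol. Against the card's middle eight tenths this barrier lies inside the span. The estimate missed by 0.3 kcal/mol, too high; that is smaller than the card's mean error of 0.7 kcal/mol. At the saddle point, for C1-C7 the card's middle eight tenths run from 2.40 Å to 2.48 Å, the card's estimate is 2.45 Å, the calculated length 2.47 Å; for O3-C2 the card's middle eight tenths run from 1.98 Å to 2.08 Å, the card's estimate is 2.03 Å, the calculated length 2.06 Å. As judged by how far its bonds have changed, the saddle point is central.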